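`Br[C:1](=[CH2:2])[CH:8]=[O:9].CCO[C:5]1=[CH:3]CCC1`

Both reactions share one partner, `CCO[C:5]1=[CH:3]CCC1`, a five-membered ring that carries an ethoxy group on C5 and a double bond between C3 and C5. The other partner keeps one frame in both reactions: a chain of C2, C1, C8 and O9, with double bonds C2-C1 and C8-O9. The drawn change is also common to both, here for the bromo member: `Br[C:1](=[CH2:2])[CH:8]=[O:9].CCO[C:5]1=[CH:3]CCC1>>CCO[C@@:5]12CCC[C@@H:3]1[CH2:2][C:1](Br)=[CH:8][O:9]2`. C2-C3 and O9-C5 form, and a new six-membered ring closes through O9, C5, C3, C2, C1 and C8. Within that ring C2-C1, C8-O9 and C3-C5 each drop to a single bond, and C1-C8 rises to a double bond. What differs is the group on C1: bromine in `Br[C:1](=[CH2:2])[CH:8]=[O:9]` and fluorine in `F[C:1](=[CH2:2])[CH:8]=[O:9]`. C1 gains no new partner in the step. It stands next to C2, which gains a bond to C3, and it is joined through C8 to O9, which gains a bond to C5. Three questions are open. How high is the barrier with each group? Does a group next to C2 touch the C2-C3 distance at the transition state? And what happens at the other new bond, O9-C5, across the ring? Here the level is ωB97M-V/def2-TZVP//B3LYP-D3(BJ)/def2-SVP in the gas phase, energies are told in electronic energy and a barrier is measured from the separated molecules, save where something else is named. In the calculation, going from the bromo member to the fluoro member raises the barrier in electronic energy above the separated molecules at ωB97M-V/def2-TZVP//B3LYP-D3(BJ)/def2-SVP in the gas phase by 5.3 kcal/mol, from 11.2 kcal/mol to 16.5 kcal/mol. A second pair of barriers stands beside these: the barrier in electronic energy above the separated molecules at B3LYP-D3(BJ)/def2-SVP in the gas phase for the fluoro member, 8.6 kcal/mol, is higher than that for the bromo member, 3.8 kcal/mol. Now the transition states. The bond orders are of Wiberg's kind, in the IAO basis, at B3LYP-D3(BJ)/def2-SVP. C2 is bonded to C1. The bond to ask about next is C2-C3, then O9-C5. The two members are about the same in the C2-C3 distance and the mean share of their change in bond order that the two forming bonds have made, all at the transition state. The optimised structures have lengths of 1.96 Å for C2-C3 and 2.74 Å for O9-C5 at the transition state of the bromo member, and the fluoro member has lengths of 1.96 Å for C2-C3 and 2.59 Å for O9-C5 at the transition state of the fluoro member. Turning to the oxygen end of the ring, O9-C5 at the transition state of the bromo member, 2.74 Å, is longer than that bond at the transition state of the fluoro member, 2.59 Å. How far has each new bond come within one member? C2-C3 is further along than O9-C5 at the transition state of the bromo member, and C2-C3 is further along than O9-C5 at the transition state of the fluoro member. On the path as a whole, the transition state is early in both members. How evenly do the two new bonds change? The synchronicity at the transition state of the fluoro member, 0.41, is larger than that at the transition state of the bromo member, 0.31. Where does the step end? The reaction energy in electronic energy between the separate, relaxed molecules of the two sides at ωB97M-V/def2-TZVP//B3LYP-D3(BJ)/def2-SVP in the gas phase for the fluoro member, -33.9 kcal/mol, is higher than that for the bromo member, -36.2 kcal/mol. Does the O9-C5 distance at the transition state go along with the barrier here? In this pair the lower barrier in electronic energy above the separated molecules at ωB97M-V/def2-TZVP//B3LYP-D3(BJ)/def2-SVP in the gas phase goes with the longer O9-C5 distance at the transition state.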